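The bonds to be made and broken are read off the reaction as drawn: `C=CC[N+:3](=[CH2:4])[O-:6].C[C:8](C=O)=[CH2:5]>>C=CC[N:3]1[CH2:4][CH2:5][C@@:8](C)(C=O)[O:6]1`. As drawn, from left to right, this step is a 1,3-dipolar cycloaddition of a nitrone to an alkene. C4-C5 and O6-C8 are the two bonds that have to be made, and no bond has to be cut through completely: C4-N3 drops to a single bond, and C5-C8 drops to a single bond. On the left stand two molecules. The nitrone `C=CC[N+:3](=[CH2:4])[O-:6]` has N3 with a formal positive charge, an allyl group on that atom, a double bond from N3 to the methylene carbon C4, and O6 with a formal negative charge. The alkene `[CH2:5]=[C:8](C)C=O` has its double bond between the methylene carbon C5 and C8, and C8 carries a methyl group and a formyl group. On the right stands one molecule, the isoxazolidine `C=CC[N:3]1[CH2:4][CH2:5][C@@:8](C)(C=O)[O:6]1`, whose five-membered ring runs through N3, C4, C5, C8 and O6. The unsubstituted alkene end C5 is bonded to the nitrone carbon C4, and the substituted end C8 is bonded to the nitrone oxygen O6. N3 and O6 carry no formal charge in this product. C8, with its methyl and formyl groups and the new bond to O6, is a stereocentre, drawn in one configuration. Throughout this class two molecules become one; each reaction energy is the difference between the separate, relaxed molecules of the two sides: what the product side has, less what the reactant side has; a single level serves throughout, B3LYP-D3(BJ)/def2-SVP in the gas phase, for geometries and harmonic frequencies too; 298.15 K, every species an ideal gas at 1 atm. In electronic energy the reaction energy is -29.4 kcal/mol, in free energy -11.8 kcal/mol: this step's correction comes to +17.6 kcal/mol. Two molecules end as one, so free motion has turned into vibration: the entropy term alone comes to +14.8 kcal/mol; the rest of the correction, +2.8 kcal/mol, is zero-point energy and thermal enthalpy. Whatever the class, over 22,021 computed steps in which two molecules become one, the largest with 28 non-hydrogen atoms, the correction has a median of +18.1 kcal/mol, and four in five lie between +16.1 kcal/mol and +19.7 kcal/mol; for a step whose class is not counted, that gives: electronic reaction energy plus 18.1 kcal/mol, margin 2.0 kcal/mol. That count is mostly of cycloadditions, though, and a whole class of any kind can lie outside its margin, often at about 15 kcal/mol. +17.5 kcal/mol is the median correction of 493 counted steps of this one class; four in five of them lie from +16.6 kcal/mol to +18.5 kcal/mol; this step's own correction lies inside that range. With the class known, add 17.5 kcal/mol to a further step's electronic reaction energy to get the one in free energy, with a margin of 1.0 kcal/mol (how far that range reaches from its median); neither margin says how accurate a reaction energy is at this level: each measures the spread of the correction. On this step, by the count of molecules alone, -29.4 kcal/mol plus 18.1 kcal/mol gives -11.3 kcal/mol, 0.5 kcal/mol from the computed -11.8 kcal/mol: inside the count's margin of 2.0 kcal/mol. The class's rule yields -29.4 kcal/mol plus 17.5 kcal/mol, that is -11.9 kcal/mol, and leaves 0.1 kcal/mol to the computed -11.8 kcal/mol: inside the class's margin of 1.0 kcal/mol; of the two the class's rule lands nearer.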